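`C[N-:1][N+:5]#[C:9]c1c(F)c(F)c(F)c(F)c1F.COC(=O)[C:7]#[N:8]`

How do the two molecules in this reaction join up, and how high is the barrier on the way?

Start with the ring of five atoms in which the bonds change: N1, N5 and C9 come from one molecule, C7 and N8 from the other. Here is the step as drawn: `C[N-:1][N+:5]#[C:9]c1c(F)c(F)c(F)c(F)c1F.COC(=O)[C:7]#[N:8]>>COC(=O)[c:7]1[n:1](C)[n:5][c:9](-c2c(F)c(F)c(F)c(F)c2F)[n:8]1`

The step drawn here, read from left to right, is a 1,3-dipolar cycloaddition of a nitrile imine to a cyano group. Partner A is `C[N-:1][N+:5]#[C:9]c1c(F)c(F)c(F)c(F)c1F`, which bears N1, N5 and C9, and partner B is `COC(=O)[C:7]#[N:8]`, which bears C7 and N8.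

Now look at what sits on those atoms. In partner A, N1 carries a methyl group and a formal negative charge. N5 carries a formal positive charge and is triple-bonded to C9, and C9 bears a benzene ring with five fluorine atoms. In partner B, C7 carries the ester group and is triple-bonded to N8. Two bonds have to form, C9-N8 and N1-C7, and the two ends of partner A meet the two ends of the cyano group. That leaves some open questions. Do the two new bonds form at the same time, or does one come first? How far along are they at the top of the path? Which partner gives electrons to the other?

Take the geometry of the saddle point, which has a single imaginary frequency of 337i cm-1. There the calculation finds 2.17 Å for C9-N8 and 2.21 Å for N1-C7 at the transition state. The product has a C9-N8 distance of 1.35 Å at the product end of the path and an N1-C7 distance of 1.37 Å.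

To judge progress, we need a measure: charges are IAO charges and bond orders are Wiberg bond orders in the IAO basis, at B3LYP-D3(BJ)/def2-SVP. The new links show a bond order of 0.26 for C9-N8 at the transition state and a bond order of 0.24 for N1-C7. The triple bonds of the two partners now stand at a bond order of 2.08 for C9-N5 and a bond order of 2.59 for N8-C7. Along the path C9-N8 and N1-C7 change together, and the path has a single stage. As for how far each has come, at the transition state, N1-C7 and C9-N8 are about equally far along, and the two forming bonds have made 19% of their change in bond order on average at the transition state. This is an early transition state.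

What about the direction of electron flow? Partner A has given up 0.14 e of charge at the transition state, and partner B has taken up 0.14 e of charge at the transition state. The orbitals of the separate partners speak to the same question: the gap from the HOMO of partner A to the LUMO of partner B at B3LYP-D3(BJ)/def2-SVP, 4.3 eV, is smaller than the gap from the HOMO of partner B to the LUMO of partner A at B3LYP-D3(BJ)/def2-SVP, 6.8 eV.

Then comes the height of the climb. For the energies, here the level is M06-2X/def2-TZVP//B3LYP-D3(BJ)/def2-SVP in the gas phase, energies are told in electronic energy and a barrier is measured from the separated molecules, save where something else is named. In the calculation, on the geometries optimised at B3LYP-D3(BJ)/def2-SVP, the saddle point's and those of the minima on both sides, the barrier in electronic energy above the separated molecules in the gas phase comes to 3.0 kcal/mol at PBE0-D3(BJ)/def2-TZVP, 4.5 kcal/mol at ωB97X-D/def2-SVP, 7.5 kcal/mol at ωB97X-D/def2-TZVP and 6.9 kcal/mol at M06-2X/def2-TZVP.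

And where does the step end? The path finishes at the ring, with a -91.2 kcal/mol reaction energy in electronic energy between the separate, relaxed molecules of the two sides at M06-2X/def2-TZVP//B3LYP-D3(BJ)/def2-SVP in the gas phase.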